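`CC(=O)c1cc[c:9]([C:1](=O)[N:2]=[N+:4]=[N-:6])cc1`

Three bonds have to be made or broken here, C9-N2, C9-C1 and N2-N4, and they belong to this drawing: `CC(=O)c1cc[c:9]([C:1](=O)[N:2]=[N+:4]=[N-:6])cc1>>CC(=O)c1cc[c:9]([N:2]=[C:1]=O)cc1.[N:4]#[N:6]`. The step drawn here, read from left to right, is a Curtius rearrangement.

The starting molecule, `CC(=O)c1cc[c:9]([C:1](=O)[N:2]=[N+:4]=[N-:6])cc1`, is a benzene ring with two groups para to each other: an acetyl group and an acyl azide group. C9 is the ring carbon that carries the acyl azide. Its partner outside the ring is C1, the carbonyl carbon, which has a double bond to its oxygen and a single bond to N2. From there a chain of three nitrogens runs N2, N4, N6, with a double bond between N2 and N4 and another between N4 and N6. As drawn, N4 has a formal plus charge, N6 has a formal minus charge, and N2 has no formal charge. The acetyl group stands on the ring carbon across from C9, and none of its bonds is among those that change.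

Two bonds break. C9-C1 breaks, which takes the carbonyl carbon off the ring. N2-N4 breaks, which cuts the nitrogen chain into two parts. One bond forms: C9-N2, a new link between the ring carbon and the nitrogen that was joined to C1. In the same step C1-N2 rises to a double bond, and N4-N6 rises to a triple bond. The six-membered ring stays whole throughout the drawing, and the one molecule on the left gives two on the right.

What is new in `CC(=O)c1cc[c:9]([N:2]=[C:1]=O)cc1` is an isocyanate group on the ring: C9 now bears nitrogen, and C1 bears two double bonds and no ring carbon. The other product, `[N:4]#[N:6]`, is dinitrogen, made of N4 and N6, and neither of its atoms has a formal charge.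

Counted from the reactant at its lowest located minimum; in this class one molecule passes through the saddle point; all at B3LYP-D3(BJ)/def2-SVP, geometries and harmonic frequencies too, as an ideal gas at 298.15 K and 1 atm. From electronic to Gibbs free energy a barrier adds three changes: zero-point energy, thermal enthalpy, and entropy times minus the temperature. The barrier goes from 40.9 kcal/mol in electronic energy to 36.0 kcal/mol in free energy: by -4.9 kcal/mol. The entropy term alone comes to -2.3 kcal/mol: a single molecule keeps its translation and nearly all its rotation on the way to the saddle point. Over 220 counted reactions of the class: a median of -3.6 kcal/mol, -4.9 kcal/mol to -3.1 kcal/mol for four in five; here it lies at the lower end of that range. Among these reactions a correction of -3.6 kcal/mol brought the electronic barrier to the one in free energy, within a margin of 1.3 kcal/mol, in at least four cases in five. For this reaction the median correction gives 37.3 kcal/mol, the computed barrier 36.0 kcal/mol: a gap of 1.3 kcal/mol, inside the margin. With the geometries unchanged, a better level, ωB97M-V/def2-TZVP, gives this step an electronic barrier of 31.7 kcal/mol.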